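I start with what is drawn. The reactant is `CCC(=O)NC`, with labels `CC[C:3](=O)[NH:9][CH3:4]`. C3 is the carbonyl carbon. It carries an ethyl group, the doubly bonded oxygen and N9. N9 carries one hydrogen of its own and the methyl carbon C4. H4 is one of the hydrogens on C4.

Now the products: `CC[CH:3]=O` and `[CH2:4]=[NH:9]`. I read off what must happen. C3-H4 forms. C4-H4 breaks. C3-N9 breaks. N9-C4 rises to a double bond. The reacting atoms C3, N9, C4 and H4 make a ring of four atoms at the transition state. One molecule goes in, two fragments come out.

What would one expect without any number? The forecaster reasoned that the amide linkage is strengthened by the nitrogen lone pair leaning into the carbonyl group, and that this help would have to be given up as the bond stretches. It reasoned, mistakenly, that the hydrogen sits on a plain methyl carbon with nothing to help it leave; in fact that carbon is bonded to N9, whose lone pair can give some help. The forecaster judged a four-membered arrangement to give poor overlap for a hydrogen transfer, so a very high barrier was expected. The forecaster thought that the fragmentation costs energy overall, and that this should push the transition state toward the product side. It expected the heavy-atom cleavage to loosen the ring first, with the hydrogen transfer expected to finish afterwards. The forecaster pictured all of this as a single passage, and no resting place on the way was expected.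

Now I walk the path. I fix my conventions and commit to them: barriers are counted from the minimum at the reactant end of the path; unless something else is named they are given in electronic energy, in the gas phase, at B3LYP-D3(BJ)/def2-SVP. Also, charges are IAO charges and bond orders are Wiberg bond orders in the IAO basis.

I look at the four-atom ring near the start of the stretch and ask where H4 stands. 1% into the stretch of the path in which the bonds change, the electronic energy at B3LYP-D3(BJ)/def2-SVP in the gas phase stands at 23.8 kcal/mol above the minimum at the reactant end of the path; C3-H4 is 2.31 Å long (bond order 0.00), C4-H4 is 1.10 Å long (0.95), C3-N9 is 1.42 Å long (1.03).

Next I ask where the top lies. In the calculation, the transition state lies at 62% of the stretch of the path in which the bonds change. I stop there and look at how long the three bonds are. 62% into the stretch of the path in which the bonds change, the electronic energy at B3LYP-D3(BJ)/def2-SVP in the gas phase stands at 93.8 kcal/mol above the minimum at the reactant end of the path; C3-H4 is 1.33 Å long (bond order 0.51), C4-H4 is 1.57 Å long (0.30), C3-N9 is 1.79 Å long (0.54).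

Position of the saddle point: the blind forecast that the transition state would be late holds: judged by how far the bond changes have come, the transition state is late.

How do the two bonds at C3 relate? The calculation finds that along the path C3-N9 and C3-H4 change together. As for the methyl hydrogen against the amide linkage, the blind forecast that C3-N9 would change before C4-H4 along the path has the numbers leaning against it: they put C4-H4 ahead in bond order change at the transition state, though not by enough on every measure for a firm call.

The forecast that the path would run in one stage holds: along the path the bonds change in one stage.

I go on to the product end of the stretch. What to look at now is how close H4 has come to C3 and how the two fragments stand apart. 100% into the stretch of the path in which the bonds change, the electronic energy at B3LYP-D3(BJ)/def2-SVP in the gas phase stands at 66.1 kcal/mol above the minimum at the reactant end of the path; C3-H4 is 1.13 Å long (bond order 0.86), C4-H4 is 2.08 Å long (0.02), C3-N9 is 2.17 Å long (0.13).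

Last, the height. The climb to the saddle point comes out as a barrier in electronic energy above the minimum at the reactant end of the path at B3LYP-D3(BJ)/def2-SVP in the gas phase that comes to 93.8 kcal/mol. A second treatment on the same geometry yields a barrier in electronic energy above the minimum at the reactant end of the path at ωB97M-V/def2-TZVP//B3LYP-D3(BJ)/def2-SVP in the gas phase that comes to 93.7 kcal/mol. On the height itself, the blind forecast of 78.0 kcal/mol for the barrier in electronic energy above the minimum at the reactant end of the path at B3LYP-D3(BJ)/def2-SVP in the gas phase came out 15.8 kcal/mol too low.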